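You have two molecules in front of you, and what you read off them is what sits on or next to the reacting atoms: `[CH3:7][CH3:9].[H]/[N:3]=[CH:8]/C=C>>[CH2:7]=[CH2:9].C=C[CH2:8][NH2:3]`. A carbon-hydrogen bond forms, a hydrogen-nitrogen bond forms, two carbon-hydrogen bonds break, a carbon-carbon single bond becomes a double bond and a carbon-nitrogen double bond becomes a single bond: this pattern the step shares with the other members of its class, steps that start from two molecules, all from a public data set, all recomputed alike. In the steps of one class the same bonds change and the same ones share an atom; the members have at most 9 non-hydrogen atoms. What do you find on the carbon side? One partner is ethane: C7 and C9 are joined by a single bond, C7 carries H7, C9 carries H9, and each carbon has two further hydrogens and no other group. And on the nitrogen side? The other partner is an imine: N3 carries one hydrogen and is double-bonded to C8, and C8 carries one hydrogen and a vinyl group, which stands right next to the reacting carbon. Which bonds change, and between which atoms? The C7-H7 bond breaks and H7 forms a new bond to N3. The C9-H9 bond breaks and H9 forms a new bond to C8. C9-C7 rises to a double bond, and C8-N3 drops to a single bond. At the saddle point the reacting atoms H7, C7, C9, H9, C8 and N3 form a ring of six atoms. What comes out? Ethene and allylamine, in which C8 now bears two hydrogens beside its vinyl group and N3 is an amino nitrogen with two hydrogens. Both barriers are electronic energies in the gas phase, counted from the separated molecules, on geometries from B3LYP-D3(BJ)/def2-SVP. Between B3LYP-D3(BJ)/def2-SVP and ωB97M-V/def2-TZVP this step's barrier moves by +9.4 kcal/mol: from 43.5 kcal/mol to 52.9 kcal/mol. The 54 steps of its class computed alike show +9.5 kcal/mol in the median for that change, eight of ten between +8.4 kcal/mol and +11.5 kcal/mol: this step lies inside that span. What carries over to a next step computed alike is the barrier at B3LYP-D3(BJ)/def2-SVP plus the class's median, with an allowance of 2.0 kcal/mol, as an estimate of the barrier at ωB97M-V/def2-TZVP: of the steps counted, eight of ten or more bear that out. This step's own barriers, 43.5 kcal/mol at B3LYP-D3(BJ)/def2-SVP and 52.9 kcal/mol at ωB97M-V/def2-TZVP, differ by 9.4 kcal/mol; adding the median gives 53.0 kcal/mol and leaves 0.1 kcal/mol: within the allowance. The 54 steps counted include this step.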